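`CC(C)/[CH:8]=[S+:1]/[O-:7].CC(C)O[CH:9]=[CH2:4]>>CC(C)O[C@H:9]1[O:7][S:1][C@H:8](C(C)C)[CH2:4]1`

`CC(C)/[CH:8]=[S+:1]/[O-:7].C1CC1[CH:9]=[CH2:4]>>CC(C)[C@H:8]1[S:1][O:7][C@H:9](C2CC2)[CH2:4]1`

The two reactions drawn here belong to one class: read from left to right, each is a 1,3-dipolar cycloaddition of a sulfine (a thiocarbonyl oxide) to an alkene.

The two structures differ at one position: the isopropoxy member carries an isopropoxy group on C9 of the alkene, and the cyclopropyl member carries a cyclopropyl group there. That group sits directly on a reacting atom: C9 takes up a new bond in the cycloaddition. In the isopropoxy member, C9 is attached to the group through an oxygen atom; in the cyclopropyl member, it is attached through a ring carbon. The sulfine is the same molecule in both reactions. Its C8 bears an isopropyl group and one hydrogen and is doubly bonded to S1, and S1 carries O7, with a formal positive charge on S1 and a formal negative charge on O7. In each alkene, C9 is doubly bonded to C4, a bare methylene end. For both members, two bonds form, C8-C4 and O7-C9, and no bond is drawn as breaking. C8-S1 drops to a single bond, and C4-C9 drops to a single bond. Each product is a saturated ring of five atoms, running O7, S1, C8, C4, C9, with no formal charges. The isopropyl group stands on C8, and the varied group stands on C9, next to O7.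

Either member's barrier starts from the separated molecules; the barriers are told in electronic energy, in the gas phase; two barriers that lie 1.0 kcal/mol or less apart count as too close to call; both levels are asked on one set of geometries, optimised at B3LYP-D3(BJ)/def2-SVP. Each member's transition state is the exo one; the endo paths are not compared here.

For the isopropoxy member the barrier at M06-2X/def2-TZVP is 13.8 kcal/mol, for the cyclopropyl member it is 18.1 kcal/mol: the two lie 4.3 kcal/mol apart, and the isopropoxy member has the lower barrier.

The isopropoxy member's barrier stands at 14.1 kcal/mol and the cyclopropyl member's at 18.8 kcal/mol at ωB97M-V/def2-TZVP: the isopropoxy member has the lower one, by 4.7 kcal/mol.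

From M06-2X/def2-TZVP to ωB97M-V/def2-TZVP the isopropoxy member's barrier moves by +0.3 kcal/mol and the cyclopropyl member's by +0.7 kcal/mol; the gap, the cyclopropyl member's barrier less the isopropoxy member's, goes from +4.3 kcal/mol to +4.7 kcal/mol: a move of 0.4 kcal/mol.

Among 481 counted pairs that 378 reactions of the class form, by size, the median move is 0.3 kcal/mol for a barrier and 0.2 kcal/mol for a gap, and eight gaps of ten move by 0.4 kcal/mol or less; counted over the 337 pairs whose gap is called at M06-2X/def2-TZVP: the same order at ωB97M-V/def2-TZVP in 320, the other order in none, too close to call in 17; this pair is among those counted.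

For a further pair of this class, the gap at M06-2X/def2-TZVP stands for the gap at ωB97M-V/def2-TZVP, give or take 0.4 kcal/mol in eight cases of ten; the barriers themselves move somewhat further: 0.3 kcal/mol in the median against 0.2 kcal/mol, less than twice as far; these numbers are on the change of level alone, not on how true either level is.

Worked on this pair: a move of 0.4 kcal/mol, within the 0.4 kcal/mol that eight of ten keep; and the order stands: the lower barrier is the isopropoxy member's at M06-2X/def2-TZVP and at ωB97M-V/def2-TZVP.

How often such an estimate holds was counted on some computed cases of the class; for further cases it may hold less often.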